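The reaction `Cc1ccc(S[C:3]([O:8][CH2:4][CH:5]=[CH2:1])=[S:6])cc1>>Cc1ccc(S[C:3](=[O:8])[S:6][CH2:1][CH:5]=[CH2:4])cc1` starts at a carbon, C3, that bears three heteroatoms: S6 joined by a double bond, O8 joined by a single bond, and a further sulfur that carries a benzene ring with a methyl group in the para position. O8 holds an allyl chain: the methylene carbon C4 is bonded to O8, C5 is the middle carbon, and C1 is the terminal alkene carbon. The sulfur with the benzene ring keeps its bonds on both sides of the arrow. Comparing the two sides, S6-C1 forms and O8-C4 breaks. In the same step, C3-O8 rises to a double bond, S6-C3 drops to a single bond, C4-C5 rises to a double bond and C5-C1 drops to a single bond. At the transition state the reacting atoms form a ring of six atoms, in a boat shape. The step drawn here, read from left to right, is a concerted [3,3] rearrangement of an O-allylic thiono compound to the S-allylic thiolo compound.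

How high does the saddle point of this step lie above its start? How far does that number depend on the level applied to unchanged geometries? And where does the step end? Barriers are counted from the minimum at the reactant end of the path; unless something else is named they are given in electronic energy, in the gas phase, at ωB97M-V/def2-TZVP//B3LYP-D3(BJ)/def2-SVP. The calculation places the step at a barrier of 30.5 kcal/mol in electronic energy above the minimum at the reactant end of the path at ωB97M-V/def2-TZVP//B3LYP-D3(BJ)/def2-SVP in the gas phase. Other levels can be applied to the same geometries, and with the saddle point and the minima on both sides kept as optimised at B3LYP-D3(BJ)/def2-SVP, the barrier in electronic energy above the minimum at the reactant end of the path in the gas phase comes to 25.1 kcal/mol at B3LYP-D3(BJ)/def2-SVP, 24.1 kcal/mol at B3LYP-D3(BJ)/6-31G(d), 23.8 kcal/mol at B3LYP-D3(BJ)/def2-TZVP, 26.9 kcal/mol at PBE0-D3(BJ)/def2-TZVP and 30.5 kcal/mol at ωB97M-V/def2-TZVP. Taking the level of the geometries as the reference, in electronic energy in the gas phase, the change from B3LYP-D3(BJ)/def2-SVP to B3LYP-D3(BJ)/def2-TZVP//B3LYP-D3(BJ)/def2-SVP lowers the barrier, counted from the minimum at the reactant end of the path, by 1.3 kcal/mol. On the same reference, in electronic energy in the gas phase, the change from B3LYP-D3(BJ)/def2-SVP to PBE0-D3(BJ)/def2-TZVP//B3LYP-D3(BJ)/def2-SVP raises the barrier, counted from the minimum at the reactant end of the path, by 1.8 kcal/mol.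

Now the end of the path, the product `C=CCSC(=O)Sc1ccc(C)cc1`. The step has a reaction energy of -14.1 kcal/mol in electronic energy between the minima at the two ends of the path at B3LYP-D3(BJ)/def2-SVP in the gas phase. The step also has a reaction energy of -15.1 kcal/mol in electronic energy between the minima at the two ends of the path at ωB97M-V/def2-TZVP//B3LYP-D3(BJ)/def2-SVP in the gas phase.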